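Acetic acid, `C[C:6](=[O:2])[OH:7]`, and the diamino alkene `[CH2:8]=[C:5](N)N` can be joined in two ways, and both begin with the same idea: the acid's carbon C6 bonds to the amino-bearing carbon C5, and an oxygen of the acid bonds to the methylene carbon C8. What differs is which oxygen does the job.

In channel 2, written `C[C:6](O)=[O:2].N[C:5](N)=[CH2:8]>>C[C@@:6]1(O)[O:2][CH2:8][C:5]1(N)N`, it is the carbonyl oxygen O2. C6-C5 forms and O2-C8 forms. C6-O2 drops to a single bond, C5-C8 drops to a single bond, and nothing is cut. The product `C[C@@:6]1(O)[O:2][CH2:8][C:5]1(N)N` is a four-membered ring holding one oxygen, and it keeps the hydroxyl group on C6.

In channel 1, written `C[C:6](=O)[OH:7].N[C:5](N)=[CH2:8]>>C[C:6](=O)[C:5](N)(N)[CH2:8][OH:7]`, it is the hydroxyl oxygen O7. C6-C5 forms and O7-C8 forms, while C6-O7 breaks and C5-C8 drops to a single bond. The carbonyl group is kept, and the product `C[C:6](=O)[C:5](N)(N)[CH2:8][OH:7]` is an open chain: a ketone with a hydroxymethyl group on C5.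

In each channel the reacting atoms form a ring of four at the transition state. Three questions are open. How close have the atoms come at each saddle point? How far have the bonds changed there? How high is each barrier?

Take channel 2 as the opener. Its optimised saddle point shows 2.04 Å for C6-C5 and 1.97 Å for O2-C8 at the transition state of channel 2. A word on bookkeeping before any talk of progress: the bond orders are of Wiberg's kind, in the IAO basis, at B3LYP-D3(BJ)/def2-SVP on the data set's geometries. On that count, on average the two forming bonds stand at 39% of their change in bond order at the transition state of channel 2, and the transition state of channel 2 is early. The changes are spread with a synchronicity of 0.94 at the transition state of channel 2.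

Now channel 1, where a bond is also cut. The saddle point has 1.91 Å for C6-C5 and 1.96 Å for O7-C8 and 1.65 Å for C6-O7 at the transition state of channel 1. The oxygen O7 sits between its old partner and its new one: O7-C8 at the transition state of channel 1, 1.96 Å, is longer than C6-O7, 1.65 Å. How do these two bonds compare in progress? C6-O7 and O7-C8 are about equally far along at the transition state of channel 1. Across the set, on average the three forming and breaking bonds stand at 46% of their change in bond order at the transition state of channel 1, and the transition state of channel 1 is central. The spread of the changes comes out as a synchronicity of 0.91 at the transition state of channel 1.

Next the energies, and the convention for them: the level is B3LYP-D3/TZVP in the gas phase and the energies are given in electronic energy, unless something else is named; a barrier is counted from the separate reactants, each as the data set optimised it on its own. The energies are the RGD1 data set's own, at B3LYP-D3/TZVP; the set assigned each saddle point to its reaction with a trained classifier and reports no path followed from any of them at a DFT level; bond orders and charges are ours, at B3LYP-D3(BJ)/def2-SVP on the data set's geometries.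

For the two barriers, going from channel 1 to channel 2 raises the barrier in electronic energy at B3LYP-D3/TZVP in the gas phase (above the separate reactants, each as the data set optimised it on its own) by 8.3 kcal/mol, from 61.9 kcal/mol to 70.2 kcal/mol. No winner is named among these channels: the data set holds further channels from this reactant that are not told here.

What do the products look like in energy? The ring and the open chain differ here: the reaction energy in electronic energy at B3LYP-D3/TZVP in the gas phase (between the molecules of the two sides, each as the data set optimised it on its own) on channel 2, 16.5 kcal/mol, is higher than that on channel 1, 0.1 kcal/mol.

What sets the two saddle points apart? On how evenly the bonds change, the synchronicity at the transition state of channel 1, 0.91, and that at the transition state of channel 2, 0.94, are about the same. The one bond that both channels make is the carbon-carbon bond, and there C6-C5 at the transition state of channel 1, 1.91 Å, is shorter than that bond at the transition state of channel 2, 2.04 Å.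

Does that distance go along with the barrier in this pair? In this pair the lower barrier in electronic energy at B3LYP-D3/TZVP in the gas phase goes with the shorter C6-C5 distance at the transition state.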